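What sits on the reacting atoms in `CC(=O)[C:1]#[N+:5][O-:3].CN(C)[CH:2]=[CH2:8]>>CC(=O)[C:1]1=[N:5][O:3][C@H:2](N(C)C)[CH2:8]1`? In the left-hand molecule, C1 carries an acetyl group, whose carbonyl carbon is bonded directly to it. C1 is triple-bonded to N5, and N5 is bonded to O3; N5 bears a formal positive charge and O3 a formal negative one. In the second molecule, C2 carries a dimethylamino group and one hydrogen, C8 is a methylene end with two hydrogens, and a double bond joins C2 to C8.

The step drawn here, read from left to right, is a 1,3-dipolar cycloaddition of a nitrile oxide to an alkene.

Which atoms of the two molecules meet? The chain C1, N5, O3 has C1 and O3 as its ends, and the double bond has C2 and C8 as its ends. C1 meets C8, the methylene end. O3 meets C2, the carbon with the dimethylamino group.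

Which bonds change? Two bonds form: C1-C8 and O3-C2. C1-N5 drops from a triple bond to a double bond. C8-C2 drops to a single bond. The two formal charges are absent from the product as drawn.

What is new in the product? The two new bonds close a five-membered ring of C1, N5, O3, C2 and C8. C1 now bears the acetyl group, C8 and its double bond to N5. C2 now bears O3, C8, the dimethylamino group and one hydrogen, and it is drawn as a stereocentre of one defined configuration.

Counted from the complex of the two partners: electronic energies, gas phase, geometries from B3LYP-D3(BJ)/def2-SVP throughout. A complex of the two molecules lies 9.4 kcal/mol below them at B3LYP-D3(BJ)/def2-SVP, and the saddle point 2.0 kcal/mol below them: counted from the separated molecules the barrier would be negative, so the barriers here count from the complex. Keep basis-set superposition in mind: with a double-zeta basis, partners that sit close use each other's basis functions, so the complex and the saddle point both come out a few kcal/mol too low relative to the separated molecules.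

The barrier of this step: 7.4 kcal/mol at B3LYP-D3(BJ)/def2-SVP; 10.6 kcal/mol at ωB97M-V/def2-TZVP; the move, +3.2 kcal/mol. For that change the class's median is +2.7 kcal/mol over 1,474 steps computed alike; eight of ten lie between +1.7 kcal/mol and +3.5 kcal/mol; this step lies inside that span. Add the class's median to a barrier at B3LYP-D3(BJ)/def2-SVP: in eight of ten or more of these steps the sum lay within 1.0 kcal/mol of the barrier at ωB97M-V/def2-TZVP; on a next step of the class allow for as much. On this step itself 7.4 kcal/mol with the median added gives 10.1 kcal/mol, 0.5 kcal/mol from the 10.6 kcal/mol at ωB97M-V/def2-TZVP: within that allowance; without the median added the miss is 3.2 kcal/mol; this step is itself among the 1,474 steps counted.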